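Every bond stays where it is across this step, and the start and end of each molecule are drawn alike, so far as the atoms and their connections go. Here is the first, case A: `COc1ccc(/C=N/N=c2\s[cH:5][c:2](-[c:7]3[c:6]([OH:8])ccc(O)[cH:9]3)[n:3]2-[c:1]2ccc(C)cc2)cc1`. Its axis joins a benzene ring carrying two hydroxy groups to a thiazole-type ring, and a hydrazone-type arm leaves that ring at the carbon between sulfur and nitrogen. Here is the second, case B: `Cc1ccc[c:14](-[c:16]2nn(C(=S)Nc3cccc(C#N)c3)[cH:10][c:17]2-[c:12]2[c:11]3ccccc3nc[cH:15]2)n1`. Its axis joins a pyrazole ring to the carbon of a quinoline that lies opposite the ring nitrogen's side of the fused system.

In each the step is the passage of two joined aromatic rings through a common plane. The figures for both come from a single route. Energies and structures stem from a neural network potential named OrbMol v2. Now to the drawings. Next to the axis of case A, C6 bears a hydroxy group, C9 bears a hydrogen, N3 bears an aryl ring and C5 bears a hydrogen. Around C17-C12 of case B, C11 belongs to a fused ring, C15 bears a hydrogen, C16 bears an aryl ring and C10 bears a hydrogen. What the two share is an azole ring with an aryl group on the atom beside the axis, and a hydrogen on the other side of that ring. What differs is the partner ring: a hydroxy group faces the azole in case A, a fused benzene ring in case B. The aryl group also sits on nitrogen in case A, where a methyl-bearing tolyl ring hangs, and on carbon in case B, where a methylpyridine hangs.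

Take case A first. In the flat form of case A C6 lines up with C5, and C9 with N3. The twist about C7-C2 of case A is about 45° at the outset, 0° at the top and about 45° at the finish. The group joined through N3-C1 of case A turns as well. Where C6 of case A passes C5, the nearest approach is O8···H5 at 2.05 Å. Counting starts at the starting form, with gas-phase electronic energy. The step begins with a climb of 5.8 kcal/mol to the saddle point for case A. Each barrier comes from one starting conformer only. End minus start of case A comes to 0.0 kcal/mol, and the two count as level.

Now case B. At the top C16 of case B faces C15 and C10 faces C11. The twist of one ring against the other of case B reads 0° at the top, against about 65° at the outset and about 70° at the finish. C14-C16 of case B turns as well on the way. Where C16 of case B passes C15, C14···H15 closes to 2.26 Å at the top. This step begins with a climb of 12.4 kcal/mol to the saddle point for case B. The potential stands in for ωB97M-V with def2-TZVPD. Counted from the start, the final form of case B is 1.9 kcal/mol higher. Each molecule has one located transition state here, and others may exist. Set the two climbs side by side. Case A passes over a barrier 6.6 kcal/mol lower than that of case B. Keep the whole structures in view when you read that gap: the methoxyphenyl hydrazone arm on the thiazole-type ring in case A, and the thiourea arm with its cyanophenyl ring on the pyrazole nitrogen in case B. The molecules differ in more than the groups next to the axis.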